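`[CH2:9]=[CH:2][CH:8]=[CH2:4].O=C[CH:3]=[CH2:1]`

Student: If the formyl group on C3 of `C=CC=O` is swapped for a carbamoyl group, giving `C=CC(N)=O`, what happens to the barrier of its reaction with `C=CC=C`?

Tutor: Let us begin with the drawings, before any energy. The formyl member runs as `[CH2:9]=[CH:2][CH:8]=[CH2:4].O=C[CH:3]=[CH2:1]>>O=C[C@H:3]1[CH2:4][CH:8]=[CH:2][CH2:9][CH2:1]1`, and the carbamoyl member differs from it in one group. In each member C9-C1 and C4-C3 form, and a ring of six atoms closes in the product. C2-C8 rises to a double bond, while C9-C2, C8-C4 and C1-C3 each drop to a single bond.

Now place the change. The varied group sits on C3, and C3 is itself an atom that takes on a new bond, C4-C3. The change therefore sits directly on a reacting atom.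

That leaves several open questions. How high is the barrier in each member? How far has each new bond come at the transition state, and what charge sits on the four atoms that join up? How evenly do the bonds change? Where does the step end?

Energies need a convention. The level is ωB97M-V/def2-TZVP//B3LYP-D3(BJ)/def2-SVP in the gas phase and the energies are given in electronic energy, unless something else is named; a barrier is counted from the separated molecules. Taking the barrier now, going from the formyl member to the carbamoyl member raises the barrier in electronic energy above the separated molecules at ωB97M-V/def2-TZVP//B3LYP-D3(BJ)/def2-SVP in the gas phase by 1.1 kcal/mol, from 16.7 kcal/mol to 17.8 kcal/mol.

Next come the transition states of the two members, side by side. By bond order is meant the Wiberg bond order in the IAO basis, by charge the IAO charge, at B3LYP-D3(BJ)/def2-SVP. The changed group stands on C3. The bond to ask about is C4-C3, and then its partner C9-C1, along with the charges on the four carbon atoms that join up. The two members are about the same in the mean share of their change in bond order that the two forming bonds have made, the charge on C9, the charge on C4, the charge on C1 and the charge on C3, all at the transition state.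

Where do these structures stand on the path between the two sides? The transition state is early in both members.

Which new bond is further along in the formyl member? At the transition state of the formyl member, C9-C1 is further along than C4-C3.

How evenly do the bonds change in the two members? The synchronicity at the transition state of the carbamoyl member, 0.81, is larger than that at the transition state of the formyl member, 0.65.

Now the end of the step, the product ring carrying its group on C3. The reaction energy in electronic energy between the separate, relaxed molecules of the two sides at ωB97M-V/def2-TZVP//B3LYP-D3(BJ)/def2-SVP in the gas phase for the carbamoyl member, -46.7 kcal/mol, is lower than that for the formyl member, -45.3 kcal/mol.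

Finally, go back to the barriers, with the energies taken from the geometry's own method: the barrier in electronic energy above the separated molecules at B3LYP-D3(BJ)/def2-SVP in the gas phase for the carbamoyl member, 11.4 kcal/mol, is higher than that for the formyl member, 9.7 kcal/mol.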